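`C[Si](C)(C)Oc1cc[c:5]([N:9]=[N+:1]=[N-:3])[n:7]c1`

N7-N3 is the one bond to make, and no bond has to break: the ring nitrogen N7 joins the terminal azide nitrogen N3, and the new bond closes a ring. C5-N9, the link between the pyridine ring and the azide group, gains double-bond character in the same step.

Now the molecule itself. The reactant is `C[Si](C)(C)Oc1cc[c:5]([N:9]=[N+:1]=[N-:3])[n:7]c1`, a pyridine ring with two substituents. C5 is the ring carbon next to the ring nitrogen N7, and it carries the azide chain: N9 sits on C5, N1 stands in the middle and N3 is at the free end. As drawn, N1 has the formal plus charge and N3 the formal minus charge. The other substituent is a trimethylsilyl ether group, an oxygen on a ring carbon with a silicon and its three methyl groups on that oxygen. Going round the ring from N7, away from C5, there is a carbon with a hydrogen, then the carbon bearing the oxygen, then two carbons with a hydrogen each, and then C5 again. The oxygen-bearing carbon therefore stands across the ring from C5, with one ring carbon between it and N7.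

The product is `C[Si](C)(C)Oc1cc[c:5]2[n:9][n:1][n:3][n:7]2c1`, with the same atoms as the reactant, one molecule going to one molecule. It has two fused rings: the original six-membered ring and a new five-membered ring of four nitrogens and one carbon. C5 and N7 are the two atoms shared by both rings. N7 now has three neighbours, namely C5, N3 and the hydrogen-bearing ring carbon. The product is drawn with no formal charges. The trimethylsilyl ether group stays on its carbon in the six-membered ring, outside the new ring.

As drawn, this reaction is an azide-tetrazole ring closure; a card of that class is counted over 53 such reactions that we have computed ourselves, each with a path that joins its two ends; all of them start from a 2-azidopyridine with a group at position 5. The level is ωB97M-V/def2-TZVP//B3LYP-D3(BJ)/def2-SVP in the gas phase, the energies are electronic, and a barrier counts from the minimum at the reactant end of the path. On the card the middle eight tenths of the barriers run from 19.9 kcal/mol to 20.5 kcal/mol, around a median of 20.2 kcal/mol. Tried on its own members, each left out in turn, the median of the others misses the calculated barrier by 0.2 kcal/mol on the mean; 100% of these estimates lie within two kcal/mol. The card's estimate for this reaction, made without it, comes to 20.2 kcal/mol. Its calculated barrier is 20.4 kcal/mol. This barrier lies at the upper edge of the span in which eight of ten of the card's barriers lie. The estimate came out 0.2 kcal/mol too low, a miss about as large as the card's mean error of 0.2 kcal/mol. At the saddle point, for N7-N3 eight of ten of the card's reactions have 1.97 Å to 1.98 Å, the card estimates 1.98 Å, and the calculation gives 1.97 Å. As judged by how far its bonds have changed, the saddle point is early.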